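This case concerns one molecule that closes on itself, drawn with labels on its reacting atoms as `O=C(C(F)(F)F)[C:2](COC/[CH:6]=[CH:3]/[CH:4]=[CH2:7])=[CH2:1]>>O=C(C(F)(F)F)[C@@:2]12COC[C@@H:6]1[CH:3]=[CH:4][CH2:7][CH2:1]2`. C2 is the inner carbon of a terminal alkene: it bears a trifluoroacetyl group, a methylene group of an ether link, and the double bond to the methylene end C1. The carbonyl carbon of the trifluoroacetyl group is bonded directly to C2. C6 is one end of a diene, and it holds one hydrogen and the other methylene group of that ether link. Along the diene come C3 and C4, each with one hydrogen, and the diene ends in the methylene carbon C7. Between C2 and C6 runs a link of three atoms: a methylene group, an oxygen and a methylene group. C1, C3, C4 and C7 carry hydrogen alone as substituents.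

The two sides of the arrow say which bonds must change. C7-C1 forms and C6-C2 forms, two new carbon-carbon bonds in the same step. C4-C3 rises to a double bond, C3-C6 drops to a single bond, C7-C4 drops to a single bond and C1-C2 drops to a single bond. That is the bond change of an intramolecular Diels-Alder reaction, with the alkene as the two-carbon component and the diene as the four-carbon component. The product `O=C(C(F)(F)F)[C@:2]12[CH2:1][CH2:7][CH:4]=[CH:3][C@H:6]1COC2` carries a six-membered carbocycle fused to a five-membered ring that contains the oxygen. The bond shared by those rings is the new C6-C2 bond, and C2 is now a quaternary carbon bearing the trifluoroacetyl group. The one double bond left in the carbocycle joins C3 and C4. The transition state of this step is cis, with the carbonyl of the trifluoroacetyl group s-cis to the C1-C2 double bond.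

No structure was relaxed in a solvent: each number there rests on single points at the gas-phase geometries and is set against the gas phase; energies are electronic, at B3LYP-D3(BJ)/def2-SVP, the barrier counted from the minimum at the reactant end of the path; 0.5 kcal/mol or less counts as about the same. For this closure the calculation gives a barrier of 12.1 kcal/mol in the gas phase. With the conductor-like model, acetonitrile lowers the barrier by 0.7 kcal/mol; toluene lowers it by 0.4 kcal/mol: the second counts as about the same as in the gas phase. With SMD, acetonitrile lowers the barrier by 0.9 kcal/mol; toluene lowers it by 0.7 kcal/mol. Which of the two continuum models is used, the conductor-like one or SMD, moves the barrier by no more than 0.5 kcal/mol for either solvent. The charges are IAO charges. The labelled atoms are, as drawn, the alkene carbons C1 and C2 and the diene carbons C6, C3, C4 and C7; at these atoms C7-C1 forms, C6-C2 forms, C4-C3 rises to a double bond, C3-C6 drops to a single bond, C7-C4 drops to a single bond and C1-C2 drops to a single bond. Signs aside, the labelled atoms bear about as much charge at the transition state as at the reactant end of the path. In every 100 steps computed alike whose labelled atoms bear about as much charge, signs aside, at the transition state, acetonitrile in the conductor-like model lowers the barrier in 46, raises it in 18 and leaves it about the same in 36: this step belongs to the 46 with the lower barrier; in SMD acetonitrile lowers this step's barrier.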